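Start from the bonds: in `C[N:5]1[C:7](=[O:1])[C:9](=O)[C:2](Cl)=[C:4]1C(F)(F)F>>C/[N:5]=[C:4](\C(F)(F)F)[C:2](Cl)=[C:9]=O.[C-:7]#[O+:1]`, N5-C7 and C7-C9 break, and the drawing shows no new bond between atoms that were apart. The reactant is a five-membered ring with a methyl group on N5, chlorine on C2 and the trifluoromethyl group on C4; C7 and C9 are its two carbonyl carbons. Cutting both bonds at C7 opens the ring and releases C7 with O1 as carbon monoxide. C7-O1 is drawn double on the left and triple on the right. N5-C4 rises to a double bond, and so does C9-C2, while C2-C4 drops to a single bond. C9 ends up with double bonds to C2 and to its own oxygen. The step drawn here, read from left to right, is a loss of carbon monoxide from a pyrrole-2,3-dione to an imidoylketene.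

The saddle point and the minima on both sides were optimised at B3LYP-D3(BJ)/def2-SVP. The other two levels, M06-2X/def2-TZVP and ωB97X-D/def2-SVP, are single points on those geometries. How high is this saddle point at each of the three levels? What does each change of level do to the number? Convention for these notes: energies are given in electronic energy at B3LYP-D3(BJ)/def2-SVP in the gas phase and a barrier is counted from the reactant at its lowest located minimum, unless something else is named.

Take the shifts one level at a time. From B3LYP-D3(BJ)/def2-SVP to M06-2X/def2-TZVP//B3LYP-D3(BJ)/def2-SVP the barrier, counted from the reactant at its lowest located minimum, falls by 2.8 kcal/mol; both barriers are in electronic energy in the gas phase. For the second single point, from B3LYP-D3(BJ)/def2-SVP to ωB97X-D/def2-SVP//B3LYP-D3(BJ)/def2-SVP the barrier, counted from the reactant at its lowest located minimum, rises by 6.5 kcal/mol; both barriers are in electronic energy in the gas phase.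

Now the barriers themselves, in the same order of levels, with the geometry's own level at the head. Keeping the structures of the saddle point and of the minima on both sides as B3LYP-D3(BJ)/def2-SVP gave them, the barrier in electronic energy above the reactant at its lowest located minimum in the gas phase is 50.7 kcal/mol at B3LYP-D3(BJ)/def2-SVP, 47.9 kcal/mol at M06-2X/def2-TZVP and 57.2 kcal/mol at ωB97X-D/def2-SVP.

What about the far end of the step? Here the open-chain product and carbon monoxide count as separate molecules, set against the reactant. The calculation arrives at a 45.4 kcal/mol reaction energy between the separate, relaxed molecules of the two sides, in electronic energy at B3LYP-D3(BJ)/def2-SVP in the gas phase. Next comes a 35.1 kcal/mol reaction energy between the separate, relaxed molecules of the two sides, in electronic energy at M06-2X/def2-TZVP//B3LYP-D3(BJ)/def2-SVP in the gas phase. The last value for this step is a 47.5 kcal/mol reaction energy between the separate, relaxed molecules of the two sides, in electronic energy at ωB97X-D/def2-SVP//B3LYP-D3(BJ)/def2-SVP in the gas phase.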